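Let us look at the groups around the reacting atoms in `C[C:1](=[O:9])[C@@H:2](c1ccncc1)[SiH:3](C)C>>C/[C:1]([O:9][SiH:3](C)C)=[CH:2]/c1ccncc1`. C2 carries a hydrogen, a pyridyl ring and the silicon Si3. Si3 carries two methyl groups and a hydrogen. Next door, C1 carries a methyl group and the carbonyl oxygen O9. Reading across the arrow, Si3-O9 forms and Si3-C2 breaks. C2-C1 rises to a double bond and C1-O9 drops to a single bond.

As drawn, from left to right, this step is a 1,3-shift of a silyl group from carbon to oxygen.

What would we say with only this drawing on the board? From the structures one would expect silicon to bridge C2 and O9 on its way across. The forecaster reasoned that C2 would take on partial carbanion character as silicon departs. It expected the pyridyl ring to delocalize that charge and ease the climb. The forecaster reasoned that a relatively weak silicon-carbon bond would be traded for a much stronger silicon-oxygen bond. It expected the swap of the carbonyl double bond for a weaker carbon-carbon double bond to pay back part of that gain. Conjugation of the new alkene with the pyridyl ring should help the product. The forecaster concluded that the barrier should be moderate and that the step should be clearly exothermic.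

Now we fix our terms: energies are given in electronic energy at ωB97M-V/def2-TZVP//B3LYP-D3(BJ)/def2-SVP in the gas phase, unless something else is named, and a barrier is counted from the reactant at its lowest located minimum. For this saddle point the calculation gives a barrier in electronic energy above the reactant at its lowest located minimum at ωB97M-V/def2-TZVP//B3LYP-D3(BJ)/def2-SVP in the gas phase that comes to 31.0 kcal/mol.

The blind forecast of 27.0 kcal/mol for the barrier in electronic energy above the reactant at its lowest located minimum at ωB97M-V/def2-TZVP//B3LYP-D3(BJ)/def2-SVP in the gas phase was 4.0 kcal/mol too low.

Let us walk through the kinds of energy, starting from that bare electronic figure. With the zero-point term on the board, we write a barrier in electronic energy with zero-point energy above the reactant at its lowest located minimum at ωB97M-V/def2-TZVP//B3LYP-D3(BJ)/def2-SVP in the gas phase that comes to 30.1 kcal/mol. The next line is the enthalpy, where we have a barrier in enthalpy above the reactant at its lowest located minimum at ωB97M-V/def2-TZVP//B3LYP-D3(BJ)/def2-SVP in the gas phase that comes to 29.8 kcal/mol.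

Next comes the quantity that enters a rate expression, the thermodynamic cost of reaching the saddle point at a given temperature. The harmonic treatment brings us to a barrier in free energy (harmonic, 1 atm) above the reactant at its lowest located minimum at ωB97M-V/def2-TZVP//B3LYP-D3(BJ)/def2-SVP in the gas phase that comes to 30.2 kcal/mol. Treating the low modes after Grimme, we write a barrier in free energy (low modes after Grimme, 1 atm) above the reactant at its lowest located minimum at ωB97M-V/def2-TZVP//B3LYP-D3(BJ)/def2-SVP in the gas phase that comes to 30.3 kcal/mol. Changing the standard state, we arrive at a barrier in free energy (low modes after Grimme, 1 M) above the reactant at its lowest located minimum at ωB97M-V/def2-TZVP//B3LYP-D3(BJ)/def2-SVP in the gas phase that comes to 30.3 kcal/mol. Its harmonic partner stands at a barrier in free energy (harmonic, 1 M) above the reactant at its lowest located minimum at ωB97M-V/def2-TZVP//B3LYP-D3(BJ)/def2-SVP in the gas phase that comes to 30.2 kcal/mol.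

Where do we count from? So far our zero has been the reactant at its lowest located minimum. Counting from the minimum at the reactant end of the path, we arrive at a barrier in electronic energy above the minimum at the reactant end of the path at ωB97M-V/def2-TZVP//B3LYP-D3(BJ)/def2-SVP in the gas phase that comes to 30.0 kcal/mol.

Now, where does the step lead? We have a reaction energy of -11.5 kcal/mol in electronic energy between the minima at the two ends of the path at B3LYP-D3(BJ)/def2-SVP in the gas phase. The step also shows a reaction energy of -12.1 kcal/mol in electronic energy between the minima at the two ends of the path at ωB97M-V/def2-TZVP//B3LYP-D3(BJ)/def2-SVP in the gas phase. The calculation adds a reaction energy of -11.1 kcal/mol in electronic energy between the separate, relaxed molecules of the two sides at ωB97M-V/def2-TZVP//B3LYP-D3(BJ)/def2-SVP in the gas phase.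

The blind forecast of -21.0 kcal/mol for the reaction energy in electronic energy between the separate, relaxed molecules of the two sides at ωB97M-V/def2-TZVP//B3LYP-D3(BJ)/def2-SVP in the gas phase was 9.9 kcal/mol too low.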